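Which bonds must be made and broken between the labelled atoms of `C[CH:6](O)[C:2](C)(O)[CH:4]=[C:5]=O>>C[CH:6](O)[C:5](=O)/[CH:4]=[C:2](\C)O`? The steps of its class are taken from two public data sets and computed anew: those in which the same pattern of bonds between the same elements forms, breaks and changes in order. You find one bond to make, C6-C5, and one to break, C6-C2. What is the molecule you start from? It is an open chain with a ketene end: C5 carries a double bond to oxygen and a second double bond to C4, and C4 carries one hydrogen. Now walk one atom along the chain. C2 has four neighbours and none of them is hydrogen: a methyl group, a hydroxyl group, C4 and C6. And the carbon that travels? C6 bears a methyl group, a hydroxyl group and one hydrogen, and all three stay on it through the step. So what shifts is a whole carbon centre, carried with its three substituents from C2 to C5, across C4. What happens to the two bonds at C4? C2-C4 rises to a double bond, and C5-C4 drops to a single bond. No hydrogen changes its place, and the two hydroxyl groups stay on the carbons that bear them in the drawing, C2 and C6. At the saddle point the reacting atoms C6, C2, C4 and C5 form a ring of four atoms. What do you hold at the end of the step? A ketone at C5, which keeps its oxygen and now bears C6, and an enol carbon at C2, which bears the double bond to C4 beside its methyl and hydroxyl groups. Barriers from the minimum at the reactant end of the path, in electronic energy, in the gas phase, on geometries optimised at B3LYP-D3(BJ)/def2-SVP. 70.0 kcal/mol at M06-2X/def2-TZVP, 69.2 kcal/mol at ωB97M-V/def2-TZVP: this step's barrier moves by -0.8 kcal/mol between the two. In its class, 808 steps computed alike, the same change comes to +0.4 kcal/mol in the median and to between -1.1 kcal/mol and +2.2 kcal/mol in eight of ten: this step lies inside that span. Between M06-2X/def2-TZVP and ωB97M-V/def2-TZVP the class's median move is small, +0.4 kcal/mol: on a next step of this class computed alike it is the allowance that counts: 1.8 kcal/mol around the barrier at M06-2X/def2-TZVP with the median added, as in eight of ten or more of these steps. This step's own sum, 70.4 kcal/mol, misses its barrier at ωB97M-V/def2-TZVP by 1.2 kcal/mol: within the allowance; without the median added the miss is 0.8 kcal/mol; this step is itself among the 808 steps counted.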